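In the reactant `C[C:1](=O)[O:7]/[C:2](C)=[C:5](/C1CC1)[C:4](C(F)(F)F)=[O:8]`, the groups on and next to the reacting atoms can be read off one by one. O7 carries an acetyl group, whose carbonyl carbon is C1; besides O7, C1 bears a methyl group and an unlabelled carbonyl oxygen. On its other side O7 is singly bonded to C2, which also bears a methyl group. C2 is joined by a double bond to C5. C5 carries the cyclopropyl group, attached through one ring carbon, and its remaining neighbour is C4. C4 is a ketone carbon: it is doubly bonded to O8 and bears the trifluoromethyl group. The cyclopropyl group is a ring of three carbon atoms. As drawn, O7 and O8 stand at the two ends of a chain of three carbon atoms, C2, C5 and C4, with the acetyl group at the O7 end and none at the O8 end.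

In this step the acetyl group passes from one end of that chain to the other: the O8-C1 bond forms and the O7-C1 bond breaks. Along the chain, C2-O7 rises to a double bond, C5-C2 drops to a single bond, C4-C5 rises to a double bond, and O8-C4 drops to a single bond.

The product is `C[C:1](=O)[O:8]/[C:4](C(F)(F)F)=[C:5](/C1CC1)[C:2](C)=[O:7]`. Here O8 carries the acetyl group, and C4 bears O8 and the trifluoromethyl group and is doubly bonded to C5. C5 still holds the cyclopropyl group. C2 is now the ketone carbon, doubly bonded to O7 and bearing its methyl group. Each end of the reaction thus has one ester linkage, one carbon-carbon double bond and one ketone; the trifluoromethyl group has gone from the ketone carbon to the carbon of the double bond that bears the ester oxygen, and the methyl group on C2 has gone the opposite way.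

As drawn, this reaction is a 1,5-shift of an acyl group between the two oxygens of an enol ester of a 1,3-dicarbonyl compound; a card of that class is counted over 35 such reactions that we have computed ourselves, each with a path that joins its two ends; all of them start from an enol formate, acetate or other ester formed at the acetyl group of a 1,3-diketone, or an enol acetate formed at the formyl group of a 3-oxoaldehyde, and have 14 to 23 non-hydrogen atoms in all; the card was counted without this reaction, of which the same holds. A barrier counts from the minimum at the reactant end of the path; all energies are electronic, at ωB97M-V/def2-TZVP//B3LYP-D3(BJ)/def2-SVP in the gas phase. From 12.4 kcal/mol to 16.6 kcal/mol run the middle eight tenths of the card's barriers; their median, 14.5 kcal/mol, is what the card estimates for this reaction. As an estimate for a member left out, the median of the others has a mean absolute error of 1.1 kcal/mol; for 77% of the members it lies within two kcal/mol. For this reaction the calculation gives a barrier of 15.5 kcal/mol. That lies inside the span of the card's middle eight tenths. The estimate is 1.0 kcal/mol too low; this miss is about as large as the card's mean error, 1.1 kcal/mol. At the saddle point, for O8-C1 the card's middle eight tenths run from 1.67 Å to 1.78 Å; the median of all, 1.75 Å, is the estimate; the calculated length, 1.75 Å, lies 0.00 Å from it; for O7-C1 the card's middle eight tenths run from 1.68 Å to 1.80 Å; the median of all, 1.76 Å, is the estimate; the calculated length, 1.76 Å, lies 0.00 Å from it. By how far its bonds have changed, this is a central transition state.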